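`COC/[N:6]=[C:1](C)/[CH:5]=[C:7](/C)[O:2][C:9](C)=O`

N6-C9 has to be made and O2-C9 has to be broken, in this reaction as drawn: `COC/[N:6]=[C:1](C)/[CH:5]=[C:7](/C)[O:2][C:9](C)=O>>COC[N:6](/[C:1](C)=[CH:5]\[C:7](C)=[O:2])[C:9](C)=O`. As drawn, from left to right, this step is a 1,5-shift of an acyl group from oxygen to nitrogen. Notes to self, reactant first. It is an open chain with no formal charge anywhere. N6 carries a methoxymethyl group and has a double bond to C1. C1 carries a methyl group and is joined by a single bond to C5, which bears one hydrogen. C5 has a double bond to C7. C7 carries a second methyl group and a single bond to O2. O2 is the ester oxygen: its other neighbour is C9, the carbonyl carbon of an acetyl group, and C9 bears a third methyl group and its own carbonyl oxygen. The backbone of the step is five atoms joined in sequence, N6, C1, C5, C7 and O2, with the methoxymethyl group at the N6 end and the acetyl group at the O2 end.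

Beyond the bond that forms and the bond that breaks, four bonds change order as drawn. C1-C5 rises to a double bond. C7-O2 rises to a double bond. N6-C1 drops to a single bond. C5-C7 drops to a single bond.

The product is again an open chain, now an amide at one end and a ketone at the other. N6 bears three carbons: the methoxymethyl carbon, C9 of the acetyl group, and C1. C1 has its new double bond to C5, and O2 is now the carbonyl oxygen on C7.

Both barriers are electronic energies in the gas phase, counted from the reactant at its lowest located minimum, on geometries from B3LYP-D3(BJ)/def2-SVP. At B3LYP-D3(BJ)/def2-SVP this step's barrier is 4.6 kcal/mol, at B3LYP-D3(BJ)/def2-TZVP 5.8 kcal/mol: a move by +1.2 kcal/mol. Over 96 steps of the class, computed alike, that change has a median of +1.9 kcal/mol; its middle eight tenths run from +0.8 kcal/mol to +2.5 kcal/mol: this step lies inside that span. What to allow for on a next step of this class computed alike: 1.1 kcal/mol around the barrier at B3LYP-D3(BJ)/def2-SVP with the class's median added, as in eight of ten or more of these steps. On this step itself 4.6 kcal/mol with the median added gives 6.5 kcal/mol, 0.7 kcal/mol from the 5.8 kcal/mol at B3LYP-D3(BJ)/def2-TZVP: within that allowance; taken as it is, the barrier at B3LYP-D3(BJ)/def2-SVP misses that at B3LYP-D3(BJ)/def2-TZVP by 1.2 kcal/mol; this step is itself among the 96 steps counted.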